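`COC(=O)C[C:9]#[N+:1][S-:8].c1coc([C:3]#[CH:7])c1`

Which bonds between C9, N1, S8, C3 and C7 have to be made, and which have to give up order? Read them off the reaction as drawn: `COC(=O)C[C:9]#[N+:1][S-:8].c1coc([C:3]#[CH:7])c1>>COC(=O)C[c:9]1[n:1][s:8][cH:7][c:3]1-c1ccco1`.

As drawn, from left to right, this step is a 1,3-dipolar cycloaddition of a nitrile sulfide to an alkyne.

Start with the left-hand molecule, `COC(=O)C[C:9]#[N+:1][S-:8]`. Its chain runs from a methyl ester group through one methylene carbon to C9. C9 is joined by a triple bond to N1, and N1 is joined to the terminal sulfur, S8. As drawn, N1 carries a formal positive charge and S8 a formal negative charge, and the molecule as a whole is neutral. What sits at C9? Only that methylene carbon, which in turn carries the ester group.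

Now the partner, `[CH:7]#[C:3]c1ccco1`. This is a furan ring with an ethynyl group on the ring carbon next to the ring oxygen. The triple bond C3-C7 belongs to that group: C3 carries the furan ring, and C7 is the terminal carbon, with one hydrogen.

Which atom meets which? The labels tell you. C9 ends up bonded to C3, so C9-C3 forms, and S8 ends up bonded to C7, so S8-C7 forms. That makes two new bonds, both between the two molecules. And what has to break? No bond is lost outright. C9-N1 and C3-C7 remain as connections, and each is drawn as a triple bond on the left and as a ring bond on the right.

The product, `COC(=O)C[c:9]1[n:1][s:8][cH:7][c:3]1-c1ccco1`, has one new feature: a five-membered ring of C9, N1, S8, C7 and C3, with nitrogen and sulfur side by side. In it, C9 bears the methylene carbon with its ester group, C3 bears the furan ring, C7 keeps its hydrogen, and the formal charges on N1 and S8 are gone.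

B3LYP-D3(BJ)/def2-SVP, gas phase, for energies, geometries and harmonic frequencies alike; in this class two molecules meet at the saddle point, and both barriers count from the separated molecules.

The energy that vibrations keep at absolute zero, the zero-point energy, differs between starting point and saddle point: that difference is added.

In electronic energy 2.1 kcal/mol, with zero-point energy 2.8 kcal/mol: this reaction's correction comes to +0.7 kcal/mol.

Over 337 counted reactions of the class: a median of +0.5 kcal/mol, +0.3 kcal/mol to +0.8 kcal/mol for four in five.

Adding 0.5 kcal/mol to the electronic barrier of each of these reactions gave the one with zero-point energy to within 0.3 kcal/mol in at least four cases in five: the margin to keep.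

2.1 kcal/mol plus 0.5 kcal/mol makes 2.6 kcal/mol; computed: 2.8 kcal/mol; the gap, 0.2 kcal/mol, lies inside the margin.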